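`N[c:9]1[nH]c(=O)[o:1][cH:2]1`

The bonds change within a ring of three atoms: C9, C2 and the hydrogen H2 that passes between them. In the reactant `N[c:9]1[nH]c(=O)[o:1][cH:2]1` the two carbons are neighbours in a five-membered ring. C9 carries the amino group and is joined to the ring nitrogen; C2 carries H2 and is joined to the ring oxygen O1. The product `N[C@@H:9]1NC(=O)[O+:1]=[C-:2]1` holds the same five-membered ring, but the former H2 now stands on C9, which has become a carbon with four single bonds, while C2 is drawn with a negative formal charge and O1 with a positive one. Read off the drawings, C2-H2 breaks and C9-H2 forms. C9-C2 drops to a single bond, and C2-O1 rises to a double bond. The hydrogen thus moves from one carbon to its direct neighbour, and the product is written with separated formal charges.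

Several things are open. How high does the energy stand along such a shift? Where on the path does the transition state lie? Do the changes come in one stage or in several? How far from C2 is the hydrogen at the product end, and what does the energy amount to there?

To follow the hydrogen, lengths and bond orders are needed; the bond orders are of Wiberg's kind, in the IAO basis and the charges are IAO charges. As for the energies, energies are given in electronic energy at B3LYP-D3(BJ)/def2-SVP in the gas phase, unless something else is named, and a barrier is counted from the minimum at the reactant end of the path.

The thing to look at on the reactant side of the path is the position of H2 between its two carbons. The calculation gives that at 29% of the stretch of the path in which the bonds change the electronic energy at B3LYP-D3(BJ)/def2-SVP in the gas phase is 55.8 kcal/mol above the minimum at the reactant end of the path, with C9-H2 at 1.47 Å (bond order 0.24), C2-H2 at 1.26 Å (0.65).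

Next comes the question of where each of the two bonds to hydrogen reaches its midpoint. In the calculation C2-H2 is half changed at 41% of the stretch of the path in which the bonds change, and C9-H2 is half changed at 45% of that stretch. On the course of the changes, along the path the bonds change in one stage.

The top of the profile is the next place to locate. According to the calculation, the transition state comes at 51% of the stretch of the path in which the bonds change. On its character, judged by how far the bond changes have come, the transition state is late. The calculation gives a 63.7 kcal/mol barrier in electronic energy above the minimum at the reactant end of the path at B3LYP-D3(BJ)/def2-SVP in the gas phase. On the same geometries it gives a 59.6 kcal/mol barrier in electronic energy above the minimum at the reactant end of the path at ωB97M-V/def2-TZVP//B3LYP-D3(BJ)/def2-SVP in the gas phase.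

What remains is the product end of the path, where the contact of H2 with C2 and the energy of the structure with its separated formal charges are the things to inspect. The calculation gives that at 98% of the stretch of the path in which the bonds change the electronic energy at B3LYP-D3(BJ)/def2-SVP in the gas phase is 56.2 kcal/mol above the minimum at the reactant end of the path, with C9-H2 at 1.13 Å (bond order 0.86), C2-H2 at 1.95 Å (0.05).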